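Take the step as drawn: `C[C@]1(C2CC2)C[C@H:3]2[CH:9]=[N:4][C@@H:8]1[N:2]=[N:5]2>>C[C@]1(C2CC2)C[CH:3]=[CH:9][N:4]=[CH:8]1.[N:5]#[N:2]`. Which groups sit on or next to the reacting atoms? C8 is bonded to N2, N4 and a quaternary carbon that carries a methyl group and a cyclopropyl group. C3 is bonded to N5, C9 and a methylene group, and that methylene is joined to the same quaternary carbon. N2 and N5 form the azo bridge, and C9 is double-bonded to N4. What has to change? C3-N5 and N2-C8 break. N5-N2 ends as the triple bond of dinitrogen. C3-C9 and C8-N4 rise to double bonds, and N4-C9 drops to a single bond.

As drawn, from left to right, this step is a retro-Diels-Alder loss of dinitrogen from the bicyclic adduct of an azine and an alkene.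

What would you predict from the structures alone? The forecaster reasoned that the two breaking bonds were roughly equivalent. From that one would expect a concerted and fairly synchronous fragmentation. The forecaster argued that activation should be needed because two sigma bonds would stretch at once while the new pi system was only partly formed. The forecaster thought the rigid bicyclic framework would lower that cost somewhat. The methyl and cyclopropyl groups should have only a minor influence. For the reaction energy, the forecaster reasoned that the new nitrogen triple bond and the conjugation of the product should carry the balance. The loss of two sigma bonds should offset part of it.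

So how high is the barrier? What follows is electronic energy at ωB97M-V/def2-TZVP on geometries from B3LYP-D3(BJ)/def2-SVP in the gas phase wherever nothing else is named, with each barrier counted from the reactant at its lowest located minimum. The calculation gives the step an 11.5 kcal/mol barrier in electronic energy above the reactant at its lowest located minimum at ωB97M-V/def2-TZVP//B3LYP-D3(BJ)/def2-SVP in the gas phase. On the height of the climb, the blind forecast of 30.0 kcal/mol for the barrier in electronic energy above the reactant at its lowest located minimum at ωB97M-V/def2-TZVP//B3LYP-D3(BJ)/def2-SVP in the gas phase lies 18.5 kcal/mol over the calculated value.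

Now go through the kinds of energy. Zero-point energy is the vibrational energy that a molecule keeps even in its lowest vibrational state. Count it in and the step shows a 9.6 kcal/mol barrier in electronic energy with zero-point energy above the reactant at its lowest located minimum at ωB97M-V/def2-TZVP//B3LYP-D3(BJ)/def2-SVP in the gas phase. Enthalpy comes next, with a 9.8 kcal/mol barrier in enthalpy above the reactant at its lowest located minimum at ωB97M-V/def2-TZVP//B3LYP-D3(BJ)/def2-SVP in the gas phase. And free energy? Here you have a 9.2 kcal/mol barrier in free energy (harmonic, 1 atm) above the reactant at its lowest located minimum at ωB97M-V/def2-TZVP//B3LYP-D3(BJ)/def2-SVP in the gas phase. Treating the low modes after Grimme leaves a 9.4 kcal/mol barrier in free energy (low modes after Grimme, 1 atm) above the reactant at its lowest located minimum at ωB97M-V/def2-TZVP//B3LYP-D3(BJ)/def2-SVP in the gas phase. For the standard state, the two treatments stand at a 9.2 kcal/mol barrier in free energy (harmonic, 1 M) above the reactant at its lowest located minimum at ωB97M-V/def2-TZVP//B3LYP-D3(BJ)/def2-SVP in the gas phase and a 9.4 kcal/mol barrier in free energy (low modes after Grimme, 1 M) above the reactant at its lowest located minimum at ωB97M-V/def2-TZVP//B3LYP-D3(BJ)/def2-SVP in the gas phase.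

From where do you count? The path has a starting point of its own, and from it you get a 10.1 kcal/mol barrier in electronic energy above the minimum at the reactant end of the path at ωB97M-V/def2-TZVP//B3LYP-D3(BJ)/def2-SVP in the gas phase.

Where does the step lead? This step has a reaction energy in electronic energy between the minima at the two ends of the path at ωB97M-V/def2-TZVP//B3LYP-D3(BJ)/def2-SVP in the gas phase that comes to -37.2 kcal/mol. You also get a reaction energy in electronic energy between the minima at the two ends of the path at B3LYP-D3(BJ)/def2-SVP in the gas phase that comes to -34.3 kcal/mol. The products give a reaction energy in electronic energy between the separate, relaxed molecules of the two sides at ωB97M-V/def2-TZVP//B3LYP-D3(BJ)/def2-SVP in the gas phase that comes to -34.0 kcal/mol. The blind forecast of -42.0 kcal/mol for the reaction energy in electronic energy between the separate, relaxed molecules of the two sides at ωB97M-V/def2-TZVP//B3LYP-D3(BJ)/def2-SVP in the gas phase lies 8.0 kcal/mol under the calculated value.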